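`CC[C:1]#[N+:5][O-:4].O=C1CC[CH:2]=[C:9]1Br`

Five atoms make up the ring in which the bonds change: C1, N5 and O4 from one reactant, C9 and C2 from the other. With these atoms labelled, the reaction reads `CC[C:1]#[N+:5][O-:4].O=C1CC[CH:2]=[C:9]1Br>>CC[C:1]1=[N:5][O:4][C@@:9]2(Br)C(=O)CC[C@@H:2]12`.

One reactant is propionitrile oxide, `CC[C:1]#[N+:5][O-:4]`. Its C1 is joined to N5 by a triple bond and carries an ethyl group. N5 bears a formal positive charge, and O4, the terminal atom, bears a formal negative charge.

The other reactant is a bromocyclopentenone, `O=C1CC[CH:2]=[C:9]1Br`. Its five-membered ring holds the carbonyl carbon, two methylene carbons and the two alkene carbons, C2 and C9. C9 carries the bromine atom and stands next to the carbonyl carbon. C2 carries a hydrogen atom and stands next to a methylene carbon.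

Two bonds form in the same step, C1-C2 and O4-C9. C1-N5 drops to a double bond, and C2-C9 drops to a single bond.

The product, `CC[C:1]1=[N:5][O:4][C@@:9]2(Br)C(=O)CC[C@@H:2]12`, carries no formal charges. It is a fused bicycle: an isoxazoline ring made of C1, N5, O4, C9 and C2 shares one edge, between C2 and C9, with the cyclopentanone ring. The ethyl group remains on C1. The bromine atom remains on C9, whose four neighbours are now O4, bromine, the carbonyl carbon and C2. C2 keeps its hydrogen atom, and its other neighbours are C1, C9 and a methylene carbon. The ketone group and both methylene groups stay in the carbocyclic ring. C2 and C9 are both drawn with a defined configuration.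

As drawn, this reaction is a 1,3-dipolar cycloaddition of a nitrile oxide to an alkene; a card of that class is counted over 34 such reactions that we have computed ourselves, each with a path that joins its two ends; all of them pair a nitrile oxide with a cyclic enone, come from parent structures in which the group on the nitrile oxide's carbon and the group on the double-bond carbon beside the carbonyl carbon of the cyclopentenone are varied, and have 10 to 12 non-hydrogen atoms in all. At ωB97M-V/def2-TZVP//B3LYP-D3(BJ)/def2-SVP in the gas phase, all energies are electronic; a barrier counts from the separated molecules. On the card the middle eight tenths of the barriers run from 8.8 kcal/mol to 15.0 kcal/mol, around a median of 12.2 kcal/mol. Tried on its own members, each left out in turn, the median of the others misses the calculated barrier by 2.3 kcal/mol on the mean; 41% of these estimates lie within two kcal/mol. For this reaction the estimate, the median of the other members, is 12.0 kcal/mol. The barrier from the calculation itself is 14.3 kcal/mol. Among the card's barriers this one lies inside the span that holds eight of ten. The estimate missed by 2.3 kcal/mol, too low; that is about as large as the card's mean error of 2.3 kcal/mol. At the saddle point, C1-C2 measures 2.11 Å to 2.26 Å in eight of ten of the card's reactions, 2.21 Å by the card's estimate and 2.08 Å in the calculation; O4-C9 measures 2.16 Å to 2.56 Å in eight of ten of the card's reactions, 2.30 Å by the card's estimate and 2.47 Å in the calculation. Judged by how far the bond changes have come, the transition state is early.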